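Look at what sits on the reacting atoms in `FC(F)(F)[C:9]([CH:4]=[CH2:8])=[CH2:5].O=C1OCC[C:6]1=[CH2:2]>>O=C1OCC[C@:6]12[CH2:5][C:9](C(F)(F)F)=[CH:4][CH2:8][CH2:2]2`. The diene `[CH2:8]=[CH:4][C:9](=[CH2:5])C(F)(F)F` carries its trifluoromethyl group on C9, one of the two inner diene carbons, and the diene `[CH2:8]=[CH:4][C:9](=[CH2:5])C` of the methyl member has a methyl group in that same place. The partner in both reactions is `[CH2:2]=[C:6]1CCOC1=O`, a five-membered ring with a methylene end, C2, double-bonded to ring carbon C6, and C6 is bonded to the carbonyl carbon. The two new bonds are C8-C2 and C5-C6. C4-C9 rises to a double bond, while C9-C5, C8-C4 and C2-C6 each drop to a single bond. C9 forms neither new bond, but it stands directly next to C5, so the varied group sits one atom away from a carbon that gets a new bond. Both members run on the exo path.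

The forecaster reasoned that the carbonyl would pull electron density out of the partner's double bond, so the diene would have to supply the electrons. A methyl group on C9 should act as a mild donor and make the diene a better partner. A trifluoromethyl group should withdraw density, and the two partners would then both want electrons. It reasoned that this group would also sit awkwardly beside the quaternary carbon C6. The forecaster expected the methyl member to have the lower barrier and guessed the size of the gap between the two.

Barriers are counted from the separated molecules; unless something else is named they are given in electronic energy, in the gas phase, at ωB97M-V/def2-TZVP//B3LYP-D3(BJ)/def2-SVP. As to the order of the two barriers, the blind forecast that the methyl member would have the lower barrier does not hold: the barrier in electronic energy above the separated molecules at ωB97M-V/def2-TZVP//B3LYP-D3(BJ)/def2-SVP in the gas phase for the methyl member, 17.9 kcal/mol, is higher than that for the trifluoromethyl member, 14.8 kcal/mol. The blind forecast of 3.0 kcal/mol for the gap by which the methyl member would lie below the other, both barriers taken in electronic energy above the separated molecules at ωB97M-V/def2-TZVP//B3LYP-D3(BJ)/def2-SVP in the gas phase, came out 6.1 kcal/mol too large. Computed for the two groups on C9, the barrier in electronic energy above the separated molecules at ωB97M-V/def2-TZVP//B3LYP-D3(BJ)/def2-SVP in the gas phase of the trifluoromethyl member lies 3.1 kcal/mol below that of the methyl member.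

Now the two new bonds at the transition state. The bond orders are of Wiberg's kind, in the IAO basis, at B3LYP-D3(BJ)/def2-SVP. The varied group stands next to C5. The bond to ask about next is C5-C6. In the computed structures, C5-C6 at the transition state of the methyl member, 2.47 Å, is longer than that bond at the transition state of the trifluoromethyl member, 2.43 Å. C8 sits two bonds away from C9, at the other end of the diene. The two members are about the same in the C8-C2 distance, the mean share of their change in bond order that the two forming bonds have made and the synchronicity, all at the transition state. The methyl member has lengths of 2.10 Å for C8-C2 and 2.47 Å for C5-C6 at the transition state of the methyl member. The trifluoromethyl member has lengths of 2.13 Å for C8-C2 and 2.43 Å for C5-C6 at the transition state of the trifluoromethyl member. At the transition state of the methyl member, C8-C2 is further along than C5-C6. The transition state is early in both members.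

The products are `O=C1OCC[C@@]12CCC=C(C(F)(F)F)C2` for the trifluoromethyl member and `CC1=CCC[C@@]2(CCOC2=O)C1` for the methyl member. The reaction energy in electronic energy between the separate, relaxed molecules of the two sides at ωB97M-V/def2-TZVP//B3LYP-D3(BJ)/def2-SVP in the gas phase for the methyl member, -48.5 kcal/mol, is higher than that for the trifluoromethyl member, -51.5 kcal/mol.

Last, a second pair of barriers for the reader to set beside the first: the barrier in electronic energy above the separated molecules at B3LYP-D3(BJ)/def2-SVP in the gas phase for the methyl member, 11.1 kcal/mol, is higher than that for the trifluoromethyl member, 7.5 kcal/mol.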